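`NC(C[C:8](=O)[OH:5])C(N)[CH3:6]`

The bonds to be made, C6-C8 and O5-H6, and the bonds to be broken, C6-H6 and C8-O5, belong to this reaction: `NC(C[C:8](=O)[OH:5])C(N)[CH3:6]>>NC1C[C:8](=O)[CH2:6]C1N.[OH2:5]`. In this step a carbon-carbon bond forms, a hydrogen-oxygen bond forms, a carbon-hydrogen bond breaks and a carbon-oxygen bond breaks; the steps of its class, steps that start from one molecule, taken from two public data sets and computed anew, all share this pattern of bonds between the same elements. The sorting looks at the changing bonds and at which of them share an atom, at nothing beyond in the molecule; the members hold up to 10 non-hydrogen atoms. The reactant `[CH3:6]C(N)C(N)C[C:8](=O)[OH:5]` is a carboxylic acid on an open chain of five carbons. The chain runs from a methyl group through two neighbouring carbons, each bearing an amino group, and a methylene group to the acid carbon. C8 is that acid carbon, bonded to the methylene carbon, to a doubly bonded oxygen and to the hydroxyl oxygen O5. C6 is the methyl carbon, bonded to one amino-bearing carbon and to three hydrogens, of which H6 is one. O5 carries one hydrogen of its own in the reactant. At the saddle point the reacting atoms C6, C8, O5 and H6 form a ring of four atoms. The product `NC1C[C:8](=O)[CH2:6]C1N` is a cyclopentanone: the new bond C6-C8 closes a ring of five carbons, in which C8 is the ketone carbon and C6 a methylene carbon with two hydrogens. The second product, water `[OH2:5]`, holds O5 with its own hydrogen and the former H6. Electronic energies in the gas phase, barriers from the minimum at the reactant end of the path; both levels on geometries from B3LYP-D3(BJ)/def2-SVP. +2.5 kcal/mol: by so much this step's barrier moves from B3LYP-D3(BJ)/def2-SVP, 79.1 kcal/mol, to ωB97M-V/def2-TZVP, 81.6 kcal/mol. Over 37 steps of the class, computed alike, that change has a median of +2.1 kcal/mol; its middle eight tenths run from +0.9 kcal/mol to +3.9 kcal/mol: this step lies inside that span. What carries over to a next step computed alike is the barrier at B3LYP-D3(BJ)/def2-SVP plus the class's median, with an allowance of 1.8 kcal/mol, as an estimate of the barrier at ωB97M-V/def2-TZVP: it held in eight of ten or more of these steps. Left as it stands, this step's 79.1 kcal/mol at B3LYP-D3(BJ)/def2-SVP lies 2.5 kcal/mol from its barrier at ωB97M-V/def2-TZVP; the sum with the median, 81.2 kcal/mol, is 0.4 kcal/mol off, within the allowance. This step belongs to the 37 steps counted.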